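`C=[C:6]([N:4]=[C:5]=O)[NH:2]C`

A single carbon, C6, carries the reacting groups of this molecule: a terminal methylene group joined to it by a double bond, the amine nitrogen N2, which also bears one hydrogen and a methyl group, and the nitrogen N4 of an isocyanate group, whose central carbon C5 bears the oxygen through a double bond. The reaction as drawn is `C=[C:6]([N:4]=[C:5]=O)[NH:2]C>>C=[C:6]=[N:4][C:5](=O)[NH:2]C`. In this step a carbon-nitrogen bond forms, a carbon-nitrogen bond breaks, a carbon-nitrogen single bond becomes a double bond and a carbon-nitrogen double bond becomes a single bond; the steps of its class, steps that start from one molecule, taken from a public data set and computed anew, all share this pattern of bonds between the same elements. Of a structure only the changing bonds, and which of them have an atom in common, decide on membership; 10 non-hydrogen atoms is the largest member's size. The reactant is one open-chain molecule, an alkene with two nitrogen substituents on C6. The chain N2, C6, N4, C5 places N2 and C5 three bonds apart. Between these two atoms N2-C5 forms, while N2-C6 breaks. In the same step C6-N4 rises to a double bond and N4-C5 drops to a single bond. At the saddle point the reacting atoms N2, C6, N4 and C5 form a ring of four atoms. New in the product is a carbonyl carbon C5 that stands between N2 and N4, and C6 now bears two double bonds, one to the methylene carbon and one to N4. The two barriers are taken from the minimum at the reactant end of the path; one level serves throughout, B3LYP-D3(BJ)/def2-SVP in the gas phase, for geometries and harmonic frequencies too; in this class one molecule passes through the saddle point. To the electronic barrier is added the change in zero-point energy, the energy that a molecule's vibrations keep even at absolute zero. This step has an electronic barrier of 45.0 kcal/mol; with zero-point energy it stands at 43.3 kcal/mol: a correction of -1.7 kcal/mol. Among 99 steps of this class the correction runs from -2.5 kcal/mol to -0.8 kcal/mol in four cases of five, with -1.6 kcal/mol as its median; the step told here lies inside that range. For a further step of the class: its electronic barrier less 1.6 kcal/mol, margin 0.9 kcal/mol: enough in at least four of five counted steps. On this step the rule predicts 43.4 kcal/mol, the calculation finds 43.3 kcal/mol, 0.1 kcal/mol away, inside the margin.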